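Bonds to make and break in `FC(F)[C:6]#[N+:2][S-:1].C/[CH:5]=[N:7]/c1ccccc1>>C[C@H:5]1[C:6](C(F)F)=[N:2][S:1][N:7]1c1ccccc1`: C6-C5 and S1-N7 form, and no bond breaks outright.

The step drawn here, read from left to right, is a 1,3-dipolar cycloaddition of a nitrile sulfide to an imine. This way round is one of two ways in which these two partners could add; calculation alone does not settle which way such partners take in an experiment.

Left-hand molecule: a three-atom chain of C6, N2 and S1, with C6 triply bonded to N2, a formal plus charge on N2 and a formal minus charge on the terminal S1. C6 also carries a difluoromethyl group, whose carbon holds two fluorines and one hydrogen. Right-hand molecule: a carbon-nitrogen double bond between C5 and N7. C5 carries a methyl group and a hydrogen, and N7 carries a phenyl ring. The methyl group and the phenyl ring are drawn on opposite sides of that double bond.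

The product is one molecule built on a five-membered ring of two carbons, two nitrogens and one sulfur. Going round it from C5, the atoms are C6, N2, S1 and N7. The new bond C6-C5 joins the two carbon ends of the partners, and the new bond S1-N7 joins the sulfur end of one to the nitrogen of the other. C5-N7 drops to a single bond. C6-N2, drawn triple on the left, is drawn double on the right. N2 and S1 carry no formal charge in the product. N7 ends up with three single bonds, to S1, C5 and the phenyl ring. C5 is a stereocentre in the product, bonded to C6, N7, the methyl group and a hydrogen, and it is drawn as one configuration.

Reaction energies are differences between the separate, relaxed molecules of the two sides; all energies are electronic energies in the gas phase; one set of geometries, optimised at B3LYP-D3(BJ)/def2-SVP, serves both levels. The reaction energy of this step is -38.5 kcal/mol at M06-2X/def2-TZVP, -44.0 kcal/mol at ωB97M-V/def2-TZVP; the shift is -5.5 kcal/mol. Over 69 counted steps of this class, the shift has a median of -4.5 kcal/mol, eight of ten from -5.3 kcal/mol to -3.7 kcal/mol; this step is not among those counted; it lies under that span. For a further step in this class, take 4.5 kcal/mol off its reaction energy at M06-2X/def2-TZVP to estimate the one at ωB97M-V/def2-TZVP, give or take 0.8 kcal/mol, as far as that span reaches from the median; that margin is on the change of level alone. Applied to this step, the rule turns -38.5 kcal/mol into -43.0 kcal/mol (less 4.5 kcal/mol), where ωB97M-V/def2-TZVP gives -44.0 kcal/mol; 1.0 kcal/mol apart, outside the margin.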